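Here is today's step on the board, and you will want to keep the labels in view: `C1CC[C@@H]([C@@H](O)C1)NC(=O)/[CH:6]=[CH:1]/c1ccc(C)cc1.[CH:2]1[CH:3]=[CH:9]C[CH:8]=1.c1(NC(Nc2cc(C(F)(F)F)cc(c2)C(F)(F)F)=S)cc(C(F)(F)F)cc(C(F)(F)F)c1>>C([C@H:6]1[C@@H:1]([C@@H:8]2C[C@H:9]1[CH:3]=[CH:2]2)c1ccc(cc1)C)(N[C@@H]1[C@@H](O)CCCC1)=O.FC(c1cc(cc(NC(Nc2cc(cc(C(F)(F)F)c2)C(F)(F)F)=S)c1)C(F)(F)F)(F)F`

The forecaster pictured the cyclopentadiene adding across the double bond of the substrate in one concerted act. The forecaster was given the structures, the bonds that change, the method and what was asked, but no number. What about the diaryl thiourea? The forecaster reasoned that it would be left unconsumed and would act as a double donor to the amide carbonyl oxygen. That contact should draw electron density from the alkene and lower its acceptor orbital.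

How high should the barrier be? The forecaster judged the amide a modest activating group because its nitrogen lone pair would donate into the carbonyl. It thought the tolyl ring at C1 would lose part of its conjugation with the alkene at the saddle point. It reasoned that the second substituent on the alkene would add a further cost. It expected the thiourea to offset part of this penalty and no more. It concluded that the barrier would carry that penalty with only partial relief.

And the two forming bonds? The forecaster expected an asynchronous transition state. It reasoned that the carbonyl group would polarise the alkene and make C1 the electrophilic site. The forecaster argued that the diene terminus C8 should attack there first, which would make C1-C8 the shorter forming bond. It thought the aryl group at C1 would moderate this asynchrony. It concluded that the carbonyl would favour advanced bonding at C1 regardless. C6-C9 should be the longer forming bond.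

Now you can check all of this. As drawn, the step is a Diels-Alder reaction of an unsaturated carbonyl compound with a thiourea beside it. What can you read off the product as drawn? C1 is bonded to C8, C6 to C9, and C2 and C3 share a double bond, while C1-C6, C8-C2 and C3-C9 have dropped from double to single bonds.

Both geometries and energies were produced by OrbMol v2, a neural network potential. The potential aims to copy ωB97M-V/def2-TZVPD. A small network taught on like steps at the potential's target DFT level corrected geometries and energies alike. Gas-phase electronic energy is meant, measured from the minimum at the start of the path; at the start of the path the molecules lie together as a single complex.

How high is the climb? The computation gives a barrier of 19.2 kcal/mol. The blind guess of 21.0 kcal/mol for the barrier lay 1.8 kcal/mol too high. The step as a whole carries an energy of reaction of -19.3 kcal/mol between the path's two minima, the products staying together as one complex. One conformer and arrangement of the partners was followed, and a lower one may exist.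

Now for the bonds. GFN2-xTB gave the bond orders, of Wiberg's kind. How far have they come at the saddle point? The alkene carbons show a bond order of 1.41 for C1-C6 at the saddle. Around the diene you find a bond order of 1.44 for C8-C2, a bond order of 1.40 for C2-C3 and a bond order of 1.48 for C3-C9. The forming bonds have a bond order of 0.36 for C1-C8 and a bond order of 0.27 for C6-C9.

For a yardstick, look at the product, which has a C1-C8 separation of 1.57 Å at the product end and C6-C9 at 1.57 Å at the product end of the path. Now go back to the saddle point and take C1-C8, where the computation shows C1-C8 measuring 2.11 Å at the transition state. The guess of 2.10 Å for C1-C8 came out 0.01 Å too short. What about the partner bond? The optimised structure shows C6-C9 at 2.28 Å at the saddle. The guess of 2.40 Å for C6-C9 lay 0.12 Å too long. Not drawn is a hydrogen bond at all three points, from a hydrogen on nitrogen of the diaryl thiourea to a carbonyl oxygen. The drawing leaves out a hydrogen bond from another hydrogen on nitrogen of the diaryl thiourea to a carbonyl oxygen, present at all three points. The carbonyl group on the alkene lies under the diene (endo), and the other approach is not told here.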